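In `O=[C:3]([CH:7]=[N+:5]=[N-:2])[CH2:9]Cc1cccc(Cl)c1>>[N:2]#[N:5].O=[C:3]=[CH:7][CH2:9]Cc1cccc(Cl)c1` one bond has to be made and two have to be broken: C9-C7 forms, and C9-C3 and C7-N5 break. C3-C7 rises to a double bond in the same step. N5 and N2 leave as `N#N`. The methylene carbon C9 is bonded to the carbonyl carbon C3 on the left and to C7, the carbon of the diazo group, on the right, and C3 keeps its oxygen in `O=C=CCCc1cccc(Cl)c1`. No bond of the chlorophenyl ring changes.

The step drawn here, read from left to right, is a Wolff rearrangement.

The saddle point of this step and the minima on both sides were optimised at B3LYP-D3(BJ)/def2-SVP, and every other level discussed here is a single point on those geometries. What does a change of level do to the barrier of this one saddle point? What does the dispersion term contribute, how far does each other level stand from the geometry's own, and what height does each level give?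

What follows is electronic energy at B3LYP-D3(BJ)/def2-SVP in the gas phase wherever nothing else is named, with each barrier counted from the reactant at its lowest located minimum. Begin with the dispersion term: at B3LYP-D3(BJ)/def2-SVP, in electronic energy, the D3(BJ) dispersion term moves the barrier, counted from the reactant at its lowest located minimum, by 0.4 kcal/mol, which counts as about the same. The next level keeps the basis set and exchanges the functional: set against B3LYP-D3(BJ)/def2-SVP, PBE0-D3(BJ)/def2-SVP//B3LYP-D3(BJ)/def2-SVP raises the barrier, counted from the reactant at its lowest located minimum, by 5.0 kcal/mol, both in electronic energy in the gas phase. Two levels remain, and they share a functional. Set against B3LYP-D3(BJ)/def2-SVP, M06-2X/6-31G(d)//B3LYP-D3(BJ)/def2-SVP lowers the barrier, counted from the reactant at its lowest located minimum, by 3.2 kcal/mol, both in electronic energy in the gas phase. With the other basis set of that pair, set against B3LYP-D3(BJ)/def2-SVP, M06-2X/6-311+G(d,p)//B3LYP-D3(BJ)/def2-SVP lowers the barrier, counted from the reactant at its lowest located minimum, by 7.0 kcal/mol, both in electronic energy in the gas phase.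

Now the heights themselves, in the same order of levels. The geometry's own level assigns the step a barrier in electronic energy above the reactant at its lowest located minimum at B3LYP-D3(BJ)/def2-SVP in the gas phase that comes to 44.3 kcal/mol. The step carries a barrier in electronic energy above the reactant at its lowest located minimum at B3LYP/def2-SVP//B3LYP-D3(BJ)/def2-SVP in the gas phase that comes to 44.7 kcal/mol once the dispersion term is left out. For the exchanged functional the calculation finds a barrier in electronic energy above the reactant at its lowest located minimum at PBE0-D3(BJ)/def2-SVP//B3LYP-D3(BJ)/def2-SVP in the gas phase that comes to 49.3 kcal/mol. The first level of the remaining pair shows a barrier in electronic energy above the reactant at its lowest located minimum at M06-2X/6-31G(d)//B3LYP-D3(BJ)/def2-SVP in the gas phase that comes to 41.1 kcal/mol. Its partner gives the saddle point a barrier in electronic energy above the reactant at its lowest located minimum at M06-2X/6-311+G(d,p)//B3LYP-D3(BJ)/def2-SVP in the gas phase that comes to 37.3 kcal/mol.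

The two sides of the step can be set against each other in the same order. The geometry's own level assigns them a -20.7 kcal/mol reaction energy in electronic energy between the separate, relaxed molecules of the two sides at B3LYP-D3(BJ)/def2-SVP in the gas phase. With the dispersion term left out, the step has a -22.7 kcal/mol reaction energy in electronic energy between the separate, relaxed molecules of the two sides at B3LYP/def2-SVP//B3LYP-D3(BJ)/def2-SVP in the gas phase. The exchanged functional gives a -17.4 kcal/mol reaction energy in electronic energy between the separate, relaxed molecules of the two sides at PBE0-D3(BJ)/def2-SVP//B3LYP-D3(BJ)/def2-SVP in the gas phase. The pair that shares a functional gives a -26.5 kcal/mol reaction energy in electronic energy between the separate, relaxed molecules of the two sides at M06-2X/6-31G(d)//B3LYP-D3(BJ)/def2-SVP in the gas phase and a -30.4 kcal/mol reaction energy in electronic energy between the separate, relaxed molecules of the two sides at M06-2X/6-311+G(d,p)//B3LYP-D3(BJ)/def2-SVP in the gas phase.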